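Two aldehydes add here to one furan, and the structures as drawn already fix where each group sits. For the pentafluorophenyl member the reaction is `CO[c:3]1[cH:2][cH:1]o[cH:8]1.Fc1c(F)c(F)c(C[CH:9]=[O:7])c(F)c1F>>CO[C:3]1=[CH:2][C@H:1]2O[C@@H:8]1[C@@H:9](Cc1c(F)c(F)c(F)c(F)c1F)[O:7]2`, and for the fluoro member it is `CO[c:3]1[cH:2][cH:1]o[cH:8]1.FC[CH:9]=[O:7]>>CO[C:3]1=[CH:2][C@@H:1]2O[C@H:8]1[C@H:9](CF)[O:7]2`. The furan `CO[c:3]1[cH:2][cH:1]o[cH:8]1` carries its methoxy group on C3, a ring carbon bonded directly to C8 and reaching C1 through C2. C1 and C8 are the two carbons bonded to the ring oxygen. In each aldehyde C9 is the carbonyl carbon and O7 its oxygen. As drawn, C8-C9 forms and C1-O7 forms, so a bridge of two atoms spans C1 and C8. C9-O7 drops to a single bond, and C3-C2 rises to a double bond.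

The one change lies outside the bonds that react. Both aldehydes have a methylene carbon bonded to C9, and the group on this carbon differs: a fluorine in `[O:7]=[CH:9]CF`, a pentafluorophenyl ring in `[O:7]=[CH:9]Cc1c(F)c(F)c(F)c(F)c1F`. The varied group sits on the atom next to C9, an atom that gains a bond.

From these structures alone, one would expect the barrier to depend on how electrophilic C9 is. The forecaster reasoned that anything pulling electron density from the carbonyl group should reduce the barrier. It argued that the fluorine would pull strongly through a single bond. It thought that the perfluorinated ring would pull on the carbonyl group less than the fluorine. The forecaster pictured contact between the ring and the furan, and it expected this contact to make up part of the difference. The forecaster judged that the pull of the fluorine would outweigh such contact. The forecaster concluded that the fluoro member would have the lower barrier, and it guessed a figure for the gap.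

What follows is electronic energy at ωB97M-V/def2-TZVP on geometries from B3LYP-D3(BJ)/def2-SVP in the gas phase, with each barrier counted from the separated molecules, wherever nothing else is named. On the direction of the effect, the blind forecast that the fluoro member would have the lower barrier holds: the barrier in electronic energy above the separated molecules at ωB97M-V/def2-TZVP//B3LYP-D3(BJ)/def2-SVP in the gas phase for the pentafluorophenyl member, 17.6 kcal/mol, is higher than that for the fluoro member, 15.9 kcal/mol. Between the two members, the barrier in electronic energy above the separated molecules at ωB97M-V/def2-TZVP//B3LYP-D3(BJ)/def2-SVP in the gas phase of the pentafluorophenyl member lies 1.7 kcal/mol above that of the fluoro member. For the margin, the blind forecast of 1.5 kcal/mol for the gap by which the fluoro member would lie below the other, both barriers taken in electronic energy above the separated molecules at ωB97M-V/def2-TZVP//B3LYP-D3(BJ)/def2-SVP in the gas phase, came out 0.2 kcal/mol too small, which counts as a hit.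

The transition states come next. In each member the endo transition state has the reacting atoms in a ring of six atoms. The varied group stands one carbon from C9, and the question begins at the new bond to that atom. By bond order is meant the Wiberg bond order in the IAO basis, at B3LYP-D3(BJ)/def2-SVP. C8-C9 is further along than C1-O7 at the transition state of the fluoro member, and at the transition state of the pentafluorophenyl member, C8-C9 is further along than C1-O7. Across the pair, the two members are about the same in the mean share of their change in bond order that the two forming bonds have made, the share of its change in bond order that C8-C9 has made, the share of its change in bond order that C1-O7 has made and the synchronicity, all at the transition state. For the position along the path, the transition state is central in both members. The step ends in the bridged products `COC1=C[C@@H]2O[C@H](Cc3c(F)c(F)c(F)c(F)c3F)[C@H]1O2` and `COC1=C[C@H]2O[C@@H](CF)[C@@H]1O2`, and the reaction energy in electronic energy between the separate, relaxed molecules of the two sides at ωB97M-V/def2-TZVP//B3LYP-D3(BJ)/def2-SVP in the gas phase for the fluoro member, -6.9 kcal/mol, and that for the pentafluorophenyl member, -6.0 kcal/mol, are about the same. The barriers also appear at a second level of theory, where the barrier in electronic energy above the separated molecules at B3LYP-D3(BJ)/def2-SVP in the gas phase for the fluoro member, 12.6 kcal/mol, is lower than that for the pentafluorophenyl member, 14.7 kcal/mol.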